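I read this the way I read any scheme: look at the drawing first and see what sits around the atoms that react. The reaction for the (methoxycarbonyl)methyl member is `COC(=O)C[N+:8](=[CH2:1])[O-:3].O=C/[CH:9]=[CH:2]/C(F)(F)F>>COC(=O)C[N:8]1[CH2:1][C@H:9](C=O)[C@@H:2](C(F)(F)F)[O:3]1`. On one side stands the nitrone `COC(=O)C[N+:8](=[CH2:1])[O-:3]`. Its C1 is a methylene end, double-bonded to N8, and O3 is bound to the same N8. The drawing puts the positive charge on N8 and the negative charge on O3, and N8 also carries the group that varies. On the other side stands the alkene `O=C/[CH:9]=[CH:2]/C(F)(F)F`. Its C9 carries the formyl group, its C2 carries the trifluoromethyl group, and the double bond joins C9 to C2.

Two bonds form: C1-C9 and O3-C2. C1-N8 drops to a single bond and C9-C2 drops to a single bond. The product has a ring of five atoms: N8, C1, C9, C2 and O3. That ring chemistry is common to all four members, and the alkene partner is the same throughout.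

The one thing that changes is the group on N8. Besides the (methoxycarbonyl)methyl nitrone already drawn, there are the allyl nitrone `C=CC[N+:8](=[CH2:1])[O-:3]`, the cyclopropyl nitrone `[CH2:1]=[N+:8]([O-:3])C1CC1` and the ethyl nitrone `[CH2:1]=[N+:8]([O-:3])CC`. In every case the carbon bound to N8 is two bonds away from C1 and two bonds away from O3, and it takes part in neither new bond. The four groups sort into two kinds as drawn. Three of them put a methylene on N8, and that methylene carries a methyl group, a vinyl group or an ester group. The cyclopropyl group instead puts a ring carbon on N8, in a ring of three carbons.

The forecaster reasoned from the structures alone that the nitrone would act as the electron-rich partner against an alkene with two withdrawing groups. It reasoned that anything pushing electron density onto the nitrone should bring the barrier down. The forecaster judged that the cyclopropyl group would be the best donor and would give the lowest barrier. The ethyl group should come next as a plain inductive donor. The allyl group should sit just above ethyl because its vinyl group should pull a little density back. The ester group should drain the nitrone and should give the highest barrier of the four.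

Now to the calculation. Unless the sentence names something else, read every energy as electronic energy at ωB97M-V/def2-TZVP on geometries from B3LYP-D3(BJ)/def2-SVP in the gas phase and every barrier as measured from the separated molecules. Each member's transition state is the exo one; the endo paths are not compared here. The blind forecast that the barriers would rise in the order the cyclopropyl member, the ethyl member, the allyl member and the (methoxycarbonyl)methyl member does not hold: in rising order of the barrier in electronic energy above the separated molecules at ωB97M-V/def2-TZVP//B3LYP-D3(BJ)/def2-SVP in the gas phase: the (methoxycarbonyl)methyl member, 4.0 kcal/mol, and the allyl member, 4.7 kcal/mol, about the same; the ethyl member, 6.0 kcal/mol; the cyclopropyl member, 8.3 kcal/mol. Across the four groups the calculation puts the spread at a range of 4.3 kcal/mol between the lowest and the highest value of the barrier in electronic energy above the separated molecules at ωB97M-V/def2-TZVP//B3LYP-D3(BJ)/def2-SVP in the gas phase in the series. A second span belongs beside it: a range of 5.6 kcal/mol between the lowest and the highest value of the barrier in electronic energy above the separated molecules at B3LYP-D3(BJ)/def2-SVP in the gas phase in the series.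

What do the four transition states look like? By bond order is meant the Wiberg bond order in the IAO basis, by charge the IAO charge, at B3LYP-D3(BJ)/def2-SVP. Start with the new carbon-carbon contact, where the optimised structures have C1-C9 measuring 2.23 Å at the transition state of the (methoxycarbonyl)methyl member, C1-C9 measuring 2.21 Å at the transition state of the allyl member and C1-C9 measuring 2.21 Å at the transition state of the ethyl member. The remaining structure has C1-C9 measuring 2.19 Å at the transition state of the cyclopropyl member.

How far have the two new bonds come at that point? C1-C9 stands at 35% of its change in bond order at the transition state of the (methoxycarbonyl)methyl member, and O3-C2 stands at 40% of its change in bond order. The transition state of the (methoxycarbonyl)methyl member is early. Then, C1-C9 stands at 37% of its change in bond order at the transition state of the allyl member, and O3-C2 stands at 42% of its change in bond order. The transition state of the allyl member is early. Beside that, C1-C9 stands at 37% of its change in bond order at the transition state of the ethyl member, and O3-C2 stands at 42% of its change in bond order. The transition state of the ethyl member is early. The fourth group brings us to this: C1-C9 stands at 39% of its change in bond order at the transition state of the cyclopropyl member, and O3-C2 stands at 44% of its change in bond order. O3-C2 and C1-C9 are about equally far along at the transition state of the cyclopropyl member, and the transition state of the cyclopropyl member is central.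

The charges can be set out atom by atom for the two groups that differ most as drawn on N8. At the alkene carbons the calculation places -0.24 e on C9 at the transition state of the (methoxycarbonyl)methyl member and -0.10 e on C2. At the nitrone end of that same structure there is -0.15 e on C1 and -0.40 e on O3. The ring-bearing nitrone has -0.23 e on C9 at the transition state of the cyclopropyl member and -0.09 e on C2 on the alkene carbons. Its own two reacting atoms carry -0.16 e on C1 and -0.39 e on O3.

Now the ring closure as a whole, from the separate molecules to the product. The calculation gives a reaction energy of -34.1 kcal/mol in electronic energy between the separate, relaxed molecules of the two sides at ωB97M-V/def2-TZVP//B3LYP-D3(BJ)/def2-SVP in the gas phase for the ethyl member. Beside it stands a reaction energy of -34.7 kcal/mol in electronic energy between the separate, relaxed molecules of the two sides at ωB97M-V/def2-TZVP//B3LYP-D3(BJ)/def2-SVP in the gas phase for the cyclopropyl member. The third entry is a reaction energy of -35.2 kcal/mol in electronic energy between the separate, relaxed molecules of the two sides at ωB97M-V/def2-TZVP//B3LYP-D3(BJ)/def2-SVP in the gas phase for the allyl member. The remaining nitrone comes with a reaction energy of -38.1 kcal/mol in electronic energy between the separate, relaxed molecules of the two sides at ωB97M-V/def2-TZVP//B3LYP-D3(BJ)/def2-SVP in the gas phase for the (methoxycarbonyl)methyl member. Does the reaction energy go along with the barrier here?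

Among the four members, in every pair that differs in both, the lower barrier in electronic energy above the separated molecules at ωB97M-V/def2-TZVP//B3LYP-D3(BJ)/def2-SVP in the gas phase goes with the lower reaction energy between the separate, relaxed molecules of the two sides; in two further pairs the barrier differs though the reaction energy does not.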